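Which atoms make up the ring in which the bonds change? The step as drawn has to say: `CO[c:4]1[cH:7][cH:6]o[cH:2]1.C1COC([CH:3]=[O:9])O1>>CO[C:4]1=[CH:7][C@@H:6]2O[C@H:2]1[C@H:3](C1OCCO1)[O:9]2`. At the saddle point the reacting atoms C2, C4, C7, C6, O9 and C3 form a ring of six atoms, and its shape is endo. C2 and C6 are the carbons beside the oxygen of the five-membered ring, and C4, bonded to C2, bears the methoxy group. C3 is the carbon of the double bond C3-O9, and it carries a ring of its own with two oxygens. C2-C3 forms, C6-O9 forms, and C3-O9 drops to a single bond. C4-C7 rises to a double bond, C2-C4 drops to a single bond, and C7-C6 drops to a single bond. The step drawn here, read from left to right, is a hetero-Diels-Alder reaction of a diene with a heterodienophile.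

What has to be known about any energy for this step? Whose energy it is. The saddle point and the minima on both sides were optimised at B3LYP-D3(BJ)/def2-SVP, and each further level here is a single point on those geometries. The level is B3LYP-D3(BJ)/def2-SVP in the gas phase, the energies are given in electronic energy and a barrier is counted from the separated molecules, unless something else is named.

How high is the barrier at the geometry's own level? The calculation gives a barrier that comes to 12.7 kcal/mol in electronic energy above the separated molecules at B3LYP-D3(BJ)/def2-SVP in the gas phase. And what is the balance of the whole step? It stands at a -6.0 kcal/mol reaction energy in electronic energy between the separate, relaxed molecules of the two sides at B3LYP-D3(BJ)/def2-SVP in the gas phase.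

How far does the number differ when only the basis set is exchanged, in B3LYP-D3(BJ)/6-31G(d)? This single point yields a barrier that comes to 11.5 kcal/mol in electronic energy above the separated molecules at B3LYP-D3(BJ)/6-31G(d)//B3LYP-D3(BJ)/def2-SVP in the gas phase. For the whole step it yields a -7.3 kcal/mol reaction energy in electronic energy between the separate, relaxed molecules of the two sides at B3LYP-D3(BJ)/6-31G(d)//B3LYP-D3(BJ)/def2-SVP in the gas phase. With B3LYP-D3(BJ)/def2-SVP as the reference, B3LYP-D3(BJ)/6-31G(d)//B3LYP-D3(BJ)/def2-SVP gives a barrier, counted from the separated molecules, that is 1.2 kcal/mol lower, in electronic energy in the gas phase.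

What does another functional give on the basis set of the geometry's level, in PBE0-D3(BJ)/def2-SVP? The computed climb is a barrier that comes to 9.0 kcal/mol in electronic energy above the separated molecules at PBE0-D3(BJ)/def2-SVP//B3LYP-D3(BJ)/def2-SVP in the gas phase. The whole step comes out with a -14.0 kcal/mol reaction energy in electronic energy between the separate, relaxed molecules of the two sides at PBE0-D3(BJ)/def2-SVP//B3LYP-D3(BJ)/def2-SVP in the gas phase. With B3LYP-D3(BJ)/def2-SVP as the reference, PBE0-D3(BJ)/def2-SVP//B3LYP-D3(BJ)/def2-SVP gives a barrier, counted from the separated molecules, that is 3.7 kcal/mol lower, in electronic energy in the gas phase.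

And with that functional on another basis set, in PBE0-D3(BJ)/def2-TZVP? The computed climb is a barrier that comes to 12.8 kcal/mol in electronic energy above the separated molecules at PBE0-D3(BJ)/def2-TZVP//B3LYP-D3(BJ)/def2-SVP in the gas phase. The whole step comes out with a -8.6 kcal/mol reaction energy in electronic energy between the separate, relaxed molecules of the two sides at PBE0-D3(BJ)/def2-TZVP//B3LYP-D3(BJ)/def2-SVP in the gas phase. With B3LYP-D3(BJ)/def2-SVP as the reference, PBE0-D3(BJ)/def2-TZVP//B3LYP-D3(BJ)/def2-SVP moves the barrier, counted from the separated molecules, by no more than 0.1 kcal/mol, in electronic energy in the gas phase: the two values count as about the same.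

Two levels remain. What does M06-2X/6-311+G(d,p) give? Its single point yields a barrier that comes to 15.6 kcal/mol in electronic energy above the separated molecules at M06-2X/6-311+G(d,p)//B3LYP-D3(BJ)/def2-SVP in the gas phase. The step as a whole carries a -9.4 kcal/mol reaction energy in electronic energy between the separate, relaxed molecules of the two sides at M06-2X/6-311+G(d,p)//B3LYP-D3(BJ)/def2-SVP in the gas phase. With B3LYP-D3(BJ)/def2-SVP as the reference, M06-2X/6-311+G(d,p)//B3LYP-D3(BJ)/def2-SVP gives a barrier, counted from the separated molecules, that is 2.9 kcal/mol higher, in electronic energy in the gas phase.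

And ωB97X-D/6-311+G(d,p)? Its single point yields a barrier that comes to 16.3 kcal/mol in electronic energy above the separated molecules at ωB97X-D/6-311+G(d,p)//B3LYP-D3(BJ)/def2-SVP in the gas phase. The step as a whole carries a -6.2 kcal/mol reaction energy in electronic energy between the separate, relaxed molecules of the two sides at ωB97X-D/6-311+G(d,p)//B3LYP-D3(BJ)/def2-SVP in the gas phase. With B3LYP-D3(BJ)/def2-SVP as the reference, ωB97X-D/6-311+G(d,p)//B3LYP-D3(BJ)/def2-SVP gives a barrier, counted from the separated molecules, that is 3.6 kcal/mol higher, in electronic energy in the gas phase.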